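`COC(=O)C[C:9]1([C:2](C)=O)[CH:1]=[CH:4][CH:6]=[CH:5]1>>COC(=O)C[C:9]1=[CH:5][CH:6]=[CH:4][C@@H:1]1[C:2](C)=O`

`C[C:2](=O)[C:9]1(C2CC2)[CH:1]=[CH:4][CH:6]=[CH:5]1>>C[C:2](=O)[C@H:1]1[C:9](C2CC2)=[CH:5][CH:6]=[CH:4]1`

The two reactions shown share their class: either one, taken from left to right as drawn, is a [1,5]-sigmatropic shift of an acyl group around a cyclopentadiene ring.

Both reactions keep a five-membered carbon ring with two ring double bonds and an acetyl group, whose carbonyl carbon is C2. On the left-hand side of the (methoxycarbonyl)methyl member and of the cyclopropyl member, C9 is the saturated ring carbon: it bears the acetyl group and one further substituent, while C1, C4, C6 and C5 each bear one hydrogen. On the right-hand side, C1 is the saturated ring carbon, with the acetyl group and its hydrogen, and C9 keeps the further substituent alone. The right-hand side has the new bond C2-C1, and C2-C9 is lost. Within the ring, C9-C5 rises to a double bond, as does C4-C6; C1-C4 drops to a single bond, as does C6-C5. The one group that is changed is that substituent: (methoxycarbonyl)methyl in the one member, cyclopropyl in the other. On each side it stands directly on C9, an atom whose bonds change, and on the right-hand side it stands next to C1. Its attachment is through a methylene carbon in the (methoxycarbonyl)methyl member, with the ester group one carbon away from C9, and through a ring carbon of the three-membered ring in the cyclopropyl member.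

Either member's reaction energy is a difference between the reactant and the product, each at its lowest located minimum: right-hand side less left-hand side; the four reaction energies are electronic energies, computed at B3LYP-D3(BJ)/def2-SVP; reactants and products keep their gas-phase structures, and the solvent model is applied to these in a single-point calculation; a difference of 1.0 kcal/mol or less is too close to call; above that, the lower reaction energy is the more negative or less positive one.

The reaction energies in the gas phase are -1.3 kcal/mol (the (methoxycarbonyl)methyl member) and -4.4 kcal/mol (the cyclopropyl member), so that the cyclopropyl member lies 3.1 kcal/mol lower.

The (methoxycarbonyl)methyl member has a reaction energy of -2.2 kcal/mol in a conductor-like polarizable continuum model of acetonitrile, the cyclopropyl member one of -4.5 kcal/mol, so that the cyclopropyl member lies 2.3 kcal/mol lower.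

The difference, the cyclopropyl member's reaction energy less the (methoxycarbonyl)methyl member's, is itself a reaction energy: that of a formal exchange, the cyclopropyl member's reaction run forwards and the (methoxycarbonyl)methyl member's run backwards.

The shifts from the gas phase to the conductor-like model of acetonitrile are -0.9 kcal/mol (the (methoxycarbonyl)methyl member) and -0.1 kcal/mol (the cyclopropyl member); the difference between the two changes by 0.8 kcal/mol, from -3.1 kcal/mol to -2.3 kcal/mol.

For 126 pairs from 121 reactions of the class, signs aside, the median is 0.3 kcal/mol for a reaction energy's shift and 0.2 kcal/mol for a difference's change, and 0.6 kcal/mol bounds the change in eight pairs out of ten; of 60 pairs with a lower member in the gas phase, that member is still the lower in the conductor-like model of acetonitrile in 53, the other one in none, and the call is too close in 7; this pair was itself counted.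

Given a further pair from this class, the difference in the gas phase serves as the estimate in the conductor-like model of acetonitrile, to within 0.6 kcal/mol eight times out of ten; the lower member stays the lower in 53 of 60 pairs that can be ranked; single reaction energies are shifted more, but less than twice as much: 0.3 kcal/mol against 0.2 kcal/mol in the median; whether the continuum model is right in itself, these counts do not say.

This pair: a change of 0.8 kcal/mol in the difference, outside the 0.6 kcal/mol that covers eight pairs in ten; and the cyclopropyl member keeps the lower reaction energy from the gas phase to the conductor-like model of acetonitrile.

How often such an estimate holds was counted on some computed cases of the class; for further cases it may hold less often.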